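Notes to self on the step `C1[C@@H]2O[C@@H]3[C@H:3]([O:8]1)[C@H:9]23>>C1[C@@H]2O[C@H]([C-:3]=[O+:8]1)[CH2:9]2`. Start from what the drawing shows. The reactant `C1[O:8][C@H:3]2[C@H]3O[C@@H]1[C@H:9]32` holds a three-membered carbon ring, and C3 and C9 are two of its members. C3 carries the hydrogen H3 and is bonded to the ring oxygen O8, which goes on to a methylene group. C9 carries one hydrogen of its own and sits next to a carbon that bears the other ether oxygen. In the product `[C-:3]1=[O+:8]C[C@H]2[CH2:9][C@@H]1O2` the three-membered ring is gone. C3 is drawn with a negative formal charge and a double bond to O8, which is drawn with a positive formal charge, and C9 has become a methylene carbon.

The list of changes is short. C3-C9 breaks. C3-H3 breaks. C9-H3 forms. The three reacting atoms C3, H3 and C9 make a ring of three atoms at the transition state, so the hydrogen moves across the very bond that opens.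

What would one guess from the structures alone? The forecaster reasoned that the reverse step, a carbene carbon inserting into a neighbouring bond to hydrogen, should cost next to nothing. It reasoned that the forward barrier should therefore be close to the whole cost of making a two-coordinate carbon out of a stable molecule. The forecaster expected the opening of the small ring and the oxygen lone pair next to C3 to temper that cost. On the same argument the transition state should lie toward the product side. The forecaster thought that the carbon-carbon bond would have to lengthen before C9 could take up the hydrogen, so it expected the opening to come ahead of the transfer. It concluded that the path would run in two stages through one transition state.

Now along the path. Conventions: energies are given in electronic energy at B3LYP-D3(BJ)/def2-SVP in the gas phase, unless something else is named, and a barrier is counted from the minimum at the reactant end of the path; by bond order is meant the Wiberg bond order in the IAO basis.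

On the way up, the thing to look at is where H3 stands between its two carbons and how long the ring bond is: at 26% of the stretch of the path in which the bonds change the electronic energy at B3LYP-D3(BJ)/def2-SVP in the gas phase is 49.7 kcal/mol above the minimum at the reactant end of the path, with C9-H3 at 1.66 Å (bond order 0.11), C3-H3 at 1.15 Å (0.81), C3-C9 at 1.83 Å (0.74).

Next question: how high is the top? The calculation gives a barrier of 61.1 kcal/mol in electronic energy above the minimum at the reactant end of the path at B3LYP-D3(BJ)/def2-SVP in the gas phase. Single points on the same geometries give a barrier of 60.4 kcal/mol in electronic energy above the minimum at the reactant end of the path at ωB97M-V/def2-TZVP//B3LYP-D3(BJ)/def2-SVP in the gas phase. On the height, the blind forecast of 62.0 kcal/mol for the barrier in electronic energy above the minimum at the reactant end of the path at B3LYP-D3(BJ)/def2-SVP in the gas phase came out 0.9 kcal/mol too high, which counts as a hit.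

Where does the top sit in the stretch? The calculation's answer is that the transition state lies at 46% of the stretch of the path in which the bonds change. On the position, the blind forecast that the transition state would be late does not hold: judged by how far the bond changes have come, the transition state is central.

Do the ring opening and the hydrogen shift come one after the other? On the sequence, the forecast that C3-C9 would change before C9-H3 along the path has the numbers leaning for it: the bond orders on the way up put C3-C9 ahead, though not by enough on every measure for a firm call. On the shape of the path, the forecast that the path would run in two stages does not hold: the path has a single stage.

Last, the product side, where the question is what remains between C3 and its two former partners: at 93% of the stretch of the path in which the bonds change the electronic energy at B3LYP-D3(BJ)/def2-SVP in the gas phase is 40.0 kcal/mol above the minimum at the reactant end of the path, with C9-H3 at 1.11 Å (bond order 0.91), C3-H3 at 2.00 Å (0.04), C3-C9 at 2.09 Å (0.13). That point lies well below the top, so at this level the reverse step costs more than the forecaster's guess of next to nothing.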